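What can be read off the drawing before anything is calculated? The reaction as drawn is `C[N:4]=[CH2:3].C[CH:2](C)[CH:1]([OH:7])[NH2:8]>>[O:7]=[CH:1][NH2:8].C[NH:4][CH2:3][CH:2](C)C`. C1 carries a hydroxyl group, an amino group at N8 and an isopropyl group joined through C2. C2 bears two methyl groups and a hydrogen. In the other molecule, C3 is the methylene end of the imine and N4 carries a methyl group.

Which bonds must change? C2-C3 forms and H7-N4 forms, while C1-C2 breaks and O7-H7 breaks. C1-O7 rises to a double bond and C3-N4 drops to a single bond. So the isopropyl group passes from C1 to C3, and H7 passes from O7 to N4. At the transition state C1, C2, C3, N4, H7 and O7 form a ring of six, and N8 stands outside it.

What might one make of this from the structures alone? The forecaster reasoned that a saturated carbon would have to be shuttled across through a partly pentacoordinate arrangement. It thought a hydrogen would make that trip cheaply and a carbon would not. The forecaster judged that the unactivated imine would be a poor acceptor for a carbon. That carbon transfer should decide the height of the barrier. The forecaster reasoned that the proton would be mobile and the carbon would not. So H7-N4 should change before O7-H7. That would leave a charged oxygen on C1 to push out the isopropyl group toward C3 of a protonated imine. The forecaster judged that the heavy-atom reorganisation would set the saddle. The transition state should then be late. The path should run in two stages, proton transfer and then alkyl shift.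

Four things need checking: how high the barrier is, where the transition state lies, in which sequence the bonds move, and how many stages the path has. Before any height can be read, the terms have to be fixed: unless something else is named, an energy here is an electronic energy at B3LYP-D3(BJ)/def2-SVP in the gas phase, and a barrier is counted from the complex of the two partners. Bond orders are Wiberg bond orders in the IAO basis and charges are IAO charges.

Take first a point on the climb and look at the four bonds there, the two that form and the two that break. In the calculation, 25% into the stretch of the path in which the bonds change, the electronic energy at B3LYP-D3(BJ)/def2-SVP in the gas phase stands at 47.6 kcal/mol above the complex of the two partners; C2-C3 is 2.73 Å long (bond order 0.03), H7-N4 is 1.51 Å long (0.22), C1-C2 is 2.00 Å long (0.78), O7-H7 is 1.02 Å long (0.65).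

Where, then, is the top of the climb? The transition state lies at 46% of the stretch of the path in which the bonds change. And what does that top cost? The climb to it amounts to a 64.1 kcal/mol barrier in electronic energy above the complex of the two partners at B3LYP-D3(BJ)/def2-SVP in the gas phase. Right beside it comes a 73.0 kcal/mol barrier in electronic energy above the complex of the two partners at ωB97M-V/def2-TZVP//B3LYP-D3(BJ)/def2-SVP in the gas phase. On the height, the blind forecast of 45.0 kcal/mol for the barrier in electronic energy above the complex of the two partners at B3LYP-D3(BJ)/def2-SVP in the gas phase came out 19.1 kcal/mol too low. The blind forecast that the transition state would be late does not hold: judged by how far the bond changes have come, the transition state is central.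

Now the sequence, which needs a sharper test. Take the proton: when does each of its two bonds reach the midpoint of its change? O7-H7 reaches half of its change at 37% of the stretch of the path in which the bonds change, and H7-N4 reaches half of its change at 37% of that stretch. The blind forecast that H7-N4 would change before O7-H7 along the path does not hold: along the path O7-H7 and H7-N4 change together.

And what of the migrating carbon? Does C1-C2 move at the same moment as C2-C3? Along the path C2-C3 lags behind C1-C2. The proton's departure from oxygen can be set against the same carbon-carbon bond. Along the path O7-H7 changes before C2-C3. How many stages does all this make? As for the overall form, the blind forecast that the path would run in two stages does not hold: the path has a single stage.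

One check remains: how do the four bonds stand on the far side of the saddle? There, 98% into the stretch of the path in which the bonds change, the electronic energy at B3LYP-D3(BJ)/def2-SVP in the gas phase stands at 17.3 kcal/mol above the complex of the two partners; C2-C3 is 1.83 Å long (bond order 0.86), H7-N4 is 1.01 Å long (0.85), C1-C2 is 2.68 Å long (0.02), O7-H7 is 1.83 Å long (0.05). The point at 98% of that stretch is not the path's end: its energy stands 40.3 kcal/mol above the minimum at the product end of the path. The calculation gives a reaction energy in electronic energy between the minima at the two ends of the path at B3LYP-D3(BJ)/def2-SVP in the gas phase that comes to -23.0 kcal/mol.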